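Let us put the step on the board: `CC(C)/[CH:3]=[S+:2]/[O-:5].C[C:8](C(F)(F)F)=[CH2:9]>>CC(C)[C@@H:3]1[S:2][O:5][C@:8](C)(C(F)(F)F)[CH2:9]1`.

The forecaster thought of the alkene end at once: the trifluoromethyl group on C8 should pull on the double bond and make the terminal C9 the natural point of attack. As drawn, from left to right, this step is a 1,3-dipolar cycloaddition of a sulfine (a thiocarbonyl oxide) to an alkene. Partner A is `CC(C)/[CH:3]=[S+:2]/[O-:5]`, which bears S2, C3 and O5, and partner B is `[CH2:9]=[C:8](C)C(F)(F)F`, which bears C8 and C9.

Let us read the drawing with care. C3 carries the isopropyl group and a hydrogen, S2 stands between C3 and O5, and O5 bears the formal negative charge against the formal positive charge on S2. C8 carries a methyl group and the trifluoromethyl group, and C9 is a methylene end. Two new bonds must close, C3-C9 and O5-C8, and the product is a ring of five atoms, running C3, S2, O5, C8, C9.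

The forecaster reasoned that C3 should be the nucleophilic end of the dipole. The forecaster concluded that C3-C9 should be fairly well formed at the transition state. The forecaster argued that O5-C8 would close onto a shielded carbon on its way to becoming quaternary. The forecaster judged that this bond should still be long at the transition state. The forecaster reasoned that the sulfine should be a moderate dipole and that the alkene should be electron-poor. The forecaster inferred that the pair should have no strong match of donor and acceptor, and it thought that this should fix the height of the barrier above the complex. The forecaster pictured one bond well formed and the other partly formed. The forecaster concluded that the transition state should therefore sit midway between reactants and product.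

Now we turn to the calculation. The path has a single stage, and the saddle point on it carries a single imaginary frequency of 379i cm-1. The transition state we look at is the exo one, and its reacting atoms form a ring of five atoms. Endo and exo go by the alkene's methyl group here, and not by its trifluoromethyl group.

We begin with the carbon-carbon contact. The optimised structure has C3-C9 measuring 2.18 Å at the transition state. The forecast of 2.15 Å for C3-C9 was 0.03 Å too short, which counts as a hit. Next comes the contact at the oxygen end, where the computed geometry gives O5-C8 measuring 2.23 Å. The forecast of 2.50 Å for O5-C8 was 0.27 Å too long. For scale we can look down the path to the ring itself, which has C3-C9 measuring 1.53 Å at the product end of the path and O5-C8 measuring 1.43 Å.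

How far has the bonding come at the saddle point? By bond order is meant the Wiberg bond order in the IAO basis, by charge the IAO charge, at B3LYP-D3(BJ)/def2-SVP. On the forming side we find a bond order of 0.40 for C3-C9 at the transition state and a bond order of 0.26 for O5-C8. Around the rest of the ring we find a bond order of 1.32 for C3-S2, a bond order of 1.51 for C9-C8 and a bond order of 1.16 for S2-O5. As a share of the whole change, C3-C9 stands at 40% of its change in bond order, and O5-C8 stands at 28% of its change in bond order. On average the two forming bonds stand at 34% of their change in bond order. As to the look of the saddle point, the blind forecast that the transition state would be central does not hold: this is an early transition state.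

What do the atoms do as they cross it? C3-C9 makes up 63% of the stretching of the two forming bonds in the imaginary mode, and O5-C8 makes up 37% of the stretching of the two forming bonds in the imaginary mode. As for charge, partner A has taken up 0.03 e of charge at the transition state, and partner B has given up 0.03 e of charge at the transition state.

That leaves the energies, which we have kept for the end of the board. What follows is electronic energy at ωB97M-V/def2-TZVP on geometries from B3LYP-D3(BJ)/def2-SVP in the gas phase wherever nothing else is named, with each barrier counted from the complex of the two partners. Between the two ends of the path we get a reaction energy in electronic energy between the minima at the two ends of the path at ωB97M-V/def2-TZVP//B3LYP-D3(BJ)/def2-SVP in the gas phase that comes to -31.7 kcal/mol.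

Reaching the saddle point means paying to reshape both molecules. The electronic distortion energy of partner B at B3LYP-D3(BJ)/def2-SVP in the gas phase, 9.0 kcal/mol, is smaller than that of partner A, 13.8 kcal/mol. Against those two costs stands an electronic interaction energy of -15.9 kcal/mol between the two distorted partners at the transition state at B3LYP-D3(BJ)/def2-SVP in the gas phase. The 13.8 kcal/mol of electronic energy to distort partner A, the 9.0 kcal/mol of electronic energy to distort partner B and the electronic interaction energy of -15.9 kcal/mol between them add up to the barrier of 6.9 kcal/mol in electronic energy above the separated molecules at B3LYP-D3(BJ)/def2-SVP in the gas phase.

The last number on the board is a barrier of 22.4 kcal/mol in electronic energy above the complex of the two partners at ωB97M-V/def2-TZVP//B3LYP-D3(BJ)/def2-SVP in the gas phase. The blind forecast of 19.0 kcal/mol for the barrier in electronic energy above the complex of the two partners at ωB97M-V/def2-TZVP//B3LYP-D3(BJ)/def2-SVP in the gas phase was 3.4 kcal/mol too low.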